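`C[C:7](O)=[O:9].C/[CH:4]=[CH:8]/O`

The bonds at stake are C7-C8, O9-C4, C8-C4 and C7-O9, in this reaction: `C[C:7](O)=[O:9].C/[CH:4]=[CH:8]/O>>C[C@:7]1(O)[O:9][C@@H:4](C)[C@@H:8]1O`. This step is classed by the bonds that change in it: a carbon-carbon bond forms, a carbon-oxygen bond forms, a carbon-carbon double bond becomes a single bond and a carbon-oxygen double bond becomes a single bond; the other members are steps that start from two molecules, taken from a public data set and computed anew, that share this pattern. In the steps of one class the same bonds change and the same ones share an atom; the members have at most 10 non-hydrogen atoms. Two molecules stand left of the arrow. One is acetic acid, `C[C:7](=[O:9])O`: C7 carries a methyl group and a hydroxyl group and is double-bonded to O9. The other is an enol, `C/[CH:4]=[CH:8]/O`, with its double bond between C4 and C8. C4 carries a methyl group and a hydrogen, C8 carries a hydroxyl group and a hydrogen, and as drawn the methyl and hydroxyl groups lie trans across that double bond. C7-C8 forms, joining the carbonyl carbon of the acid to the enol carbon that bears oxygen. O9-C4 forms, joining the carbonyl oxygen to the enol carbon that bears the methyl group. In the same step C8-C4 drops to a single bond, and C7-O9 drops to a single bond. At the saddle point the reacting atoms form a ring of four atoms. What is new in the product, `C[C@@H:4]1[O:9][C@:7](C)(O)[C@H:8]1O`, is an oxetane ring with O9 as its oxygen. C7 now bears its methyl group, its hydroxyl group, O9 and C8, and the drawing gives C7, C4 and C8 each a defined configuration. Measured from the separated molecules, the two barriers share one level, B3LYP-D3(BJ)/def2-SVP, which also gave geometries and harmonic frequencies; each gas counts as ideal, 1 atm, 298.15 K; in this class two molecules meet at the saddle point. Zero-point energy, thermal enthalpy and entropy all change on the way up; the first two changes, and minus the temperature times the third, make the electronic barrier a free energy of activation. A correction of +13.1 kcal/mol leads from this step's barrier of 62.1 kcal/mol in electronic energy to 75.2 kcal/mol in free energy. By itself the entropy term is +13.8 kcal/mol: two molecules that moved freely are one unit at the saddle point, and that motion is now vibration. 181 of this class's steps give a median correction of +13.7 kcal/mol; their middle four fifths span +12.1 kcal/mol to +15.3 kcal/mol; the step told here lies inside that range. With only the electronic barrier of a further step in hand: add 13.7 kcal/mol, keep 1.6 kcal/mol as margin; at least four of five counted steps lay inside. Here: 75.8 kcal/mol by the sum, 75.2 kcal/mol by the calculation: 0.6 kcal/mol apart, inside the margin.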